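`[CH2:3]1[C@@H](C[CH2:5][N:2]1[C:4](=[O:6])[C@H:1]1N(S(=O)(c2ccc(c(c2)F)-c2oc(cc2)C)=O)C[C@@H](C1)O)N`

The part that moves is the C4-N2 bond, which joins a carbonyl carbon to a ring nitrogen in this molecule: `[CH2:3]1[C@@H](C[CH2:5][N:2]1[C:4](=[O:6])[C@H:1]1N(S(=O)(c2ccc(c(c2)F)-c2oc(cc2)C)=O)C[C@@H](C1)O)N`. The motion is a turn around the bond from carbon to nitrogen of a tertiary amide. C4 carries O6 and is also bonded to C1, a ring carbon of a five-membered ring whose nitrogen holds a sulfonyl group and whose far side bears a hydroxyl group. Both geometries and energies come from a neural network potential, OrbMol v2. N2 belongs to another five-membered ring, and its ring neighbours C3 and C5 are both methylene carbons. An amino group stands on the ring carbon bonded to C3, while C5 is bonded to the remaining ring methylene. The sulfonyl group leads out to a benzene ring carrying a fluorine and a furan ring with a methyl group, and this whole arm stays away from the turning bond.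

The drawing leaves several matters open. Which of C3 and C5 lies on the side of O6 at each end of the turn? How far do the ring neighbours swing, and where do they stand halfway? Does the C4-N2 bond stretch at the top, and does N2 stay planar there? Do the bonds at C4 respond? How much energy does the turn cost, and do the two ends differ?

The ends come first. The side of O6 is held by C5 in the starting form and by C3 in the final form. The torsions then follow the swing. At the top of the barrier the torsion O6-C4-N2-C5 comes to 54°; it is about 5° in the starting form and about 170° in the final form. The torsion O6-C4-N2-C3 reads -63° at the top of the barrier, against about 175° in the starting form and about 0° in the final form. At the top of the barrier C5 and C3 straddle the carbonyl plane and lean toward O6.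

The turning bond and its nitrogen come next. At the top of the barrier C4-N2 reads 1.43 Å; it is 1.35 Å in the starting form and 1.34 Å in the final form. The angle sum at N2 is 360° in the starting form, about 330° at the top of the barrier and 359° in the final form. The potential stands in for ωB97M-V/def2-TZVPD. The remaining bonds at C4 complete the picture. C4-O6 goes from 1.22 Å in the starting form to 1.20 Å at the top of the barrier and to 1.22 Å in the final form. In the starting form C4-C1 is 1.53 Å, at the top of the barrier 1.51 Å, in the final form 1.53 Å.

Gas-phase electronic energy is meant, measured from the starting minimum. On this scale the turn requires a climb of 17.2 kcal/mol to the saddle point. The path started from a single starting conformer. The end minus the start comes to 0.1 kcal/mol, and the two count as level. Just one of the two paths over the top was calculated.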